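`COC(=O)[C:7](C#N)=[N+:6]=[N-:2].C1[CH:3]=[CH:4]1`

The ring to watch has five atoms, C7, N6, N2, C4 and C3, and the reaction is `COC(=O)[C:7](C#N)=[N+:6]=[N-:2].C1[CH:3]=[CH:4]1>>COC(=O)[C@:7]1(C#N)[N:6]=[N:2][C@@H:4]2C[C@H:3]12`. On the left stands a diazo compound: C7 is double-bonded to N6, which carries a plus charge and is in turn double-bonded to the terminal N2, which carries a minus charge. C7 has two groups on it, a methyl ester joined through its carbonyl carbon and a cyano group joined through its carbon. N6 and N2 bear no group at all. The partner is cyclopropene, a three-membered carbon ring in which C3 and C4 are joined by a double bond, with a methylene carbon as the third ring member. Nothing but one hydrogen each sits on C3 and C4. Two bonds form, C7-C3 and N2-C4, and they close the ring; C7-N6 drops to a single bond, and C3-C4 drops to a single bond. In the product the new five-membered ring shares C3-C4 with the three-membered ring, C7 has four single bonds, and N6 and N2 carry no formal charge.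

A card (the numbers of one class's reactions, counted together) of this reaction's class rests on 39 reactions that we have computed ourselves; each is, as drawn, a 1,3-dipolar cycloaddition of a diazo compound to an alkene; these reactions all pair a diazo compound with an (E)-1,2-disubstituted alkene, a (Z)-1,2-disubstituted or trisubstituted alkene, a cyclopropene, or a doubly activated cyclic alkene; each holds 9 to 12 non-hydrogen atoms in all. All energies here are electronic, at ωB97M-V/def2-TZVP//B3LYP-D3(BJ)/def2-SVP in the gas phase, and a barrier is measured from the separated molecules. From 6.7 kcal/mol to 15.2 kcal/mol run the middle eight tenths of the card's barriers; the median of all is 10.6 kcal/mol. For a member left out, the estimate by the others' median lies 2.9 kcal/mol from its calculated barrier on the mean; it comes within two kcal/mol for 38% of the members. Left out in its turn, this reaction is given 10.5 kcal/mol. Computed for this reaction itself, the barrier is 13.6 kcal/mol. Held against the range that eight in ten of the card's barriers fill, this barrier lies inside it. The estimate is 3.1 kcal/mol too low; this miss is about as large as the card's mean error, 2.9 kcal/mol. At the saddle point, the card has C7-C3 between 2.13 Å and 2.32 Å in eight of ten reactions and estimates 2.21 Å; calculated: 2.35 Å; the card has N2-C4 between 2.16 Å and 2.43 Å in eight of ten reactions and estimates 2.30 Å; calculated: 2.22 Å.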